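`CC(C)(C)O[C@H:8]1[CH:4]=[CH:7][CH2:9]1>>CC(C)(C)O/[CH:8]=[CH:4]/[CH:7]=[CH2:9]`

`FC(F)[C@@H:8]1[CH:4]=[CH:7][CH2:9]1>>FC(F)/[CH:8]=[CH:4]/[CH:7]=[CH2:9]`

Each of the two reactions drawn here, read from left to right, is an electrocyclic ring opening of a cyclobutene.

What stays the same in both reactions is the ring: four carbons with one double bond, opening to a chain of four carbons. In the tert-butoxy member and the difluoromethyl member alike, the ring double bond lies between C4 and C7, C9 is a plain methylene, and C8 carries one hydrogen and the group. The C8-C9 bond breaks. C8-C4 rises to a double bond, C7-C9 rises to a double bond, and C4-C7 drops to a single bond. The one change is the group on C8, an atom that loses a bond in the opening. In the tert-butoxy member the group is joined to C8 through its oxygen; in the difluoromethyl member it is joined through a carbon bearing two fluorines and one hydrogen. Each product is an open-chain diene with a methylene end at C9 and the group still on C8.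

Two barriers that lie 1.0 kcal/mol or less apart count as too close to call; the two barriers have one kind of zero: the reactant at its lowest located minimum; the numbers compared are electronic energies at B3LYP-D3(BJ)/def2-SVP; both media are asked on one set of geometries, optimised in the gas phase.

The tert-butoxy member comes to a barrier of 23.4 kcal/mol in the gas phase, the difluoromethyl member to one of 35.7 kcal/mol, a gap of 12.3 kcal/mol with the tert-butoxy member as the lower.

In a conductor-like polarizable continuum model of acetonitrile the barrier is 23.2 kcal/mol for the tert-butoxy member and 35.5 kcal/mol for the difluoromethyl member; between the two lies a gap of 12.3 kcal/mol, the tert-butoxy member being the lower.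

Going from the gas phase to the conductor-like model of acetonitrile, the barrier of the tert-butoxy member moves by -0.2 kcal/mol, that of the difluoromethyl member by -0.2 kcal/mol: taken as the difluoromethyl member's barrier less the tert-butoxy member's, the gap is +12.3 kcal/mol before the change and after, no move to the tenth.

Taking the counted pairs of the class together, 177 pairs of 120 reactions, a barrier's move has a median size of 0.2 kcal/mol, a gap's move one of 0.2 kcal/mol, and eight of ten gaps move by no more than 0.4 kcal/mol; counted over the 110 pairs whose gap is called in the gas phase: the same order in the conductor-like model of acetonitrile in 108, the other order in none, too close to call in 2; this pair is among those counted.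

As for a further pair of this class, the gap in the conductor-like model of acetonitrile is estimated as the gap in the gas phase, plus or minus 0.4 kcal/mol in eight cases of ten; against a gap's 0.2 kcal/mol, a barrier's own median move is 0.2 kcal/mol: no more; these numbers leave aside how near the continuum model comes to the truth.

The gap of this pair moves by 0.0 kcal/mol, which lies within the 0.4 kcal/mol of eight in ten; the order of the two holds, with the tert-butoxy member the lower in the gas phase as in the conductor-like model of acetonitrile.

How often such an estimate holds was counted on some computed cases of the class; for further cases it may hold less often.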